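Let us put the two structures side by side on the board, `N/[CH:5]=[CH:8]\C[C:1](=O)[O:6]O` on the left and `N[CH:5]([O:6]O)[CH:8]1C[C:1]1=O` on the right, and begin where the forecaster begins. The forecaster pictured the amino group pushing electron density through the double bond toward C8. It reasoned that C8 would then attack the carbonyl carbon C1, and that C5 would take on positive character next to the nitrogen. In the forecaster's view O6 should swing across to C5 while its link to the carbonyl carbon gives way.

What we can read off the drawing ourselves is plain bookkeeping. C1-C8 forms and closes a ring of three carbons that keeps the carbonyl group. C1-O6 breaks, and C5-O6 forms, so the hydroperoxy group ends up on the carbon that bears the nitrogen. C1, C8, C5 and O6 are the four atoms that make up the ring of the transition state.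

On the cost, the forecaster expected a demanding step. It argued that a small ring holding a carbonyl group would be expensive to build, and that the conjugation of the amino group with the double bond would be given up. It thought the geometry would be awkward as well, with C8 bending toward a carbonyl carbon only two atoms away. The forecaster judged the product to be the less stable side, and it concluded that the transition state should look like the product. The new carbon-carbon bond was expected to be already fairly short there, and the acyl-oxygen bond was expected to be substantially stretched, to the same length.

Now we go through the calculation, geometry before energy. We start with the bond that closes the ring: the calculation gives a C1-C8 distance of 1.61 Å at the transition state, against a C1-C8 distance of 1.47 Å at the product end of the path. On this length, the blind forecast of 1.95 Å for C1-C8 at the transition state came out 0.34 Å too long. Next we look at the bond that opens. The calculation gives a C1-O6 distance of 1.38 Å at the reactant end of the path and a C1-O6 distance of 1.80 Å at the transition state. On this one, the forecast of 1.95 Å for C1-O6 came out 0.15 Å too long, which counts as a hit. The third contact of the four-membered ring is the one between the migrating oxygen and its new carbon, and here C5-O6 at the transition state, 2.02 Å, is longer than C1-O6, 1.80 Å.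

Lengths tell us where the atoms are; for how far each bond has changed we turn to bond orders. A word on what these mean: the charges are IAO charges and the bond orders are of Wiberg's kind, in the IAO basis, at B3LYP-D3(BJ)/def2-SVP. By this count, C1-C8 stands at 73% of its change in bond order at the transition state, and C1-O6 stands at 56% of its change in bond order. For the oxygen's new bond, C5-O6 stands at 34% of its change in bond order. As for the sequence of the two forming bonds, along the path C1-C8 changes before C5-O6, and the path runs in one stage. Over the whole set, on average the three forming and breaking bonds stand at 55% of their change in bond order at the transition state. That brings us to the question of where the saddle point lies along the path: the blind forecast that the transition state would be late does not hold: the saddle point is central.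

We still owe ourselves the energies. The convention we write in the corner of the board: what follows is electronic energy at M06-2X/def2-TZVP on geometries from B3LYP-D3(BJ)/def2-SVP in the gas phase wherever nothing else is named, with each barrier counted from the minimum at the reactant end of the path. For the two ends of the path, the calculation gives a 31.3 kcal/mol reaction energy in electronic energy between the minima at the two ends of the path at M06-2X/def2-TZVP//B3LYP-D3(BJ)/def2-SVP in the gas phase. For the climb to the four-membered ring, it gives a barrier of 67.3 kcal/mol in electronic energy above the minimum at the reactant end of the path at M06-2X/def2-TZVP//B3LYP-D3(BJ)/def2-SVP in the gas phase. On the barrier, the blind forecast of 38.0 kcal/mol for the barrier in electronic energy above the minimum at the reactant end of the path at M06-2X/def2-TZVP//B3LYP-D3(BJ)/def2-SVP in the gas phase came out 29.3 kcal/mol too low.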